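Bonds to make and break in `C/[N:3]=[C:7](\C(F)(F)F)[O:1][c:8]1ccc(C=O)cc1>>C[N:3]([C:7](C(F)(F)F)=[O:1])[c:8]1ccc(C=O)cc1`: C8-N3 forms and C8-O1 breaks. The step drawn here, read from left to right, is a Chapman rearrangement.

Start with the left-hand molecule, for my own later reference. It is an aryl imidate, and the labelled atoms make an open chain: N3 is double-bonded to C7, C7 is single-bonded to O1, and O1 is single-bonded to C8. N3 carries a methyl group as its one other neighbour. C7 carries a trifluoromethyl group as its third neighbour. O1 has just two neighbours, C7 and C8, and bridges the imidate carbon and the benzene ring. C8 is a carbon of that ring of six carbons, and the ring's one substituent beyond O1 is a formyl group, para to C8. The formyl group lies outside the labelled atoms and is drawn the same on both sides.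

The double bond between N3 and C7 has a defined geometry as drawn: the methyl group on N3 and the trifluoromethyl group on C7 stand on the same side, and O1 stands opposite the methyl group. C8 and N3 are the two ends of the labelled chain, and the new bond links those ends.

The aryl group changes partner, from O1 on the left to N3 on the right. O1-C7 rises to a double bond and C7-N3 drops to a single bond. What is new in the right-hand molecule: N3 is an amide nitrogen bearing three carbons (the methyl carbon, C7 and C8), C7 is a carbonyl carbon bearing the trifluoromethyl group, and O1 is a terminal carbonyl oxygen.

Counted from the reactant at its lowest located minimum; in this class one molecule passes through the saddle point; all at B3LYP-D3(BJ)/def2-SVP, geometries and harmonic frequencies too, as an ideal gas at 298.15 K and 1 atm. From electronic to Gibbs free energy a barrier adds three changes: zero-point energy, thermal enthalpy, and entropy times minus the temperature. This reaction's barrier: 41.2 kcal/mol in electronic energy, 39.2 kcal/mol in free energy; the correction is -2.0 kcal/mol. The entropy term alone comes to -0.3 kcal/mol: a single molecule keeps its translation and nearly all its rotation on the way to the saddle point. 127 reactions of the class are counted: their median correction is -1.0 kcal/mol, and four of five run from -1.7 kcal/mol to -0.5 kcal/mol; here it lies under that range. What to try on a further reaction of the class: take off 1.0 kcal/mol, allow a margin of 0.7 kcal/mol; at least four cases in five stayed inside that. 41.2 kcal/mol less 1.0 kcal/mol leaves 40.2 kcal/mol; computed: 39.2 kcal/mol; the gap, 1.0 kcal/mol, lies outside the margin.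

How often such an estimate holds was counted on some computed cases of the class; for further cases it may hold less often.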